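Start with what the drawing alone settles: `CC(=O)OC[C:7]1=[CH:8][O:4][C:2]1(C)C>>CC(=O)OC[C:7]([CH:8]=[O:4])=[C:2](C)C`. The reactant holds a four-membered ring of C7, C8, O4 and C2. C2 carries two methyl groups and has no hydrogen. C7 carries a methylene that leads to the acetate ester group. C8 carries one hydrogen, and O4 has no substituent outside the ring, sitting between C8 and C2. The ester group lies outside the ring and reappears unchanged in the product, where C8 is an aldehyde carbon and C2 is one end of a carbon-carbon double bond with both methyl groups still on it.

The step drawn here, read from left to right, is a four-electron ring opening of a 2H-oxete.

What has to change? As drawn, O4-C2 breaks. C8-C7 drops to a single bond, while O4-C8 and C7-C2 each rise to a double bond. A drawing of the two ends leaves the route between them open. How far has O4-C2 stretched at the saddle point? Do the ring bonds move with it, or do they wait? Does charge gather on either end of the breaking bond? Each of these questions needs a number. The charges are IAO charges and the bond orders are of Wiberg's kind, in the IAO basis, at B3LYP-D3(BJ)/def2-SVP.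

Take the length. The optimised structures have O4-C2 at 1.50 Å at the reactant end of the path and O4-C2 at 2.13 Å at the transition state. A length says nothing directly about bonding, so the bond order comes next. The breaking bond shows a bond order of 0.38 for O4-C2, and O4-C2 has made 61% of its change in bond order. And the ring bonds around it? The same structure has a bond order of 1.43 for O4-C8, a bond order of 1.15 for C7-C2 and a bond order of 1.45 for C8-C7.

Now the two ends of the breaking bond. The calculation places -0.38 e on O4 at the reactant end of the path and 0.26 e on C2. Next come -0.47 e on O4 at the transition state and 0.30 e on C2.

Is there a stopping point on the way, a structure in which the ring has opened and the double bonds have yet to settle? Along the path the bonds change in one stage. And where between reactant and product does the saddle point lie? The saddle point is late.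

Only now is a height worth asking for. How much energy does the passage take, and how much does the answer depend on the functional? The level is ωB97M-V/def2-TZVP//B3LYP-D3(BJ)/def2-SVP in the gas phase and the energies are given in electronic energy, unless something else is named; a barrier is counted from the reactant at its lowest located minimum. In the calculation, on the geometries optimised at B3LYP-D3(BJ)/def2-SVP, the saddle point's and those of the minima on both sides, the barrier in electronic energy above the reactant at its lowest located minimum in the gas phase comes to 22.2 kcal/mol at B3LYP-D3(BJ)/def2-SVP, 28.0 kcal/mol at M06-2X/6-311+G(d,p), 28.4 kcal/mol at M06-2X/def2-TZVP, 25.0 kcal/mol at PBE0-D3(BJ)/def2-TZVP and 25.8 kcal/mol at ωB97M-V/def2-TZVP.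

Does a continuum around the molecule move that height? Going from the gas phase to a conductor-like polarizable continuum model of acetonitrile at B3LYP-D3(BJ)/def2-SVP, in electronic energy, lowers the barrier, counted from the reactant at its lowest located minimum, by 1.6 kcal/mol. Going from the gas phase to a conductor-like polarizable continuum model of toluene at B3LYP-D3(BJ)/def2-SVP, in electronic energy, moves the barrier, counted from the reactant at its lowest located minimum, by 0.8 kcal/mol, which counts as about the same.

One question is left: where does the step end? The calculation closes it with a -17.1 kcal/mol reaction energy in electronic energy between the separate, relaxed molecules of the two sides at ωB97M-V/def2-TZVP//B3LYP-D3(BJ)/def2-SVP in the gas phase.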